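`C/[C:7]([N:1]=[CH2:4])=[CH:3]\N`

The forecaster thought at once of a thermal electrocyclic ring closure of a conjugated four-atom chain. I retell its reasoning before I touch any number. The forecaster reasoned that such a closure would trade two pi bonds for one pi bond and one sigma bond inside a small ring. It expected the step to cost energy for that reason. The forecaster inferred that the transition state should then look like the product, with the chain ends already close. For the barrier, the forecaster reasoned from the closure of the parent all-carbon diene, and it thought that swapping one carbon for an imine nitrogen would change that value hardly at all. The amino group on C3 was expected to push electron density toward C4 and N1 and so to take something off the barrier. The methyl group on C7 was thought to be a spectator. For the new bond, the forecaster argued that the distance at the saddle point should come out somewhat shorter than in carbocyclic cases.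

Now I look at the structures myself. The reactant is `C/[C:7]([N:1]=[CH2:4])=[CH:3]\N`. I trace the chain: C4, N1, C7, C3. C4 is a methylene end, doubly bonded to N1. N1 is singly bonded to C7. C7 carries the methyl group and is doubly bonded to C3. C3 carries the amino group. The product is `C[C:7]1=[N:1][CH2:4][CH:3]1N`. I commit to the bookkeeping. C3-C4 forms, and that closes the ring. C7-C3 drops to a single bond. C7-N1 rises to a double bond. C4-N1 drops to a single bond. The drawn product ring has four atoms, and no atom leaves the molecule.

I start with geometry. How close are the chain ends at the saddle point? The optimised structure has C3-C4 measuring 2.10 Å at the transition state, on the way to C3-C4 measuring 1.57 Å at the product end of the path. On this distance, the blind forecast of 2.05 Å for C3-C4 at the transition state was 0.05 Å too short, which counts as a hit. The vibrational analysis of that structure shows a single imaginary frequency of 561i cm-1.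

Next I ask how far the bonding has come. One convention is needed here: charges are IAO charges and bond orders are Wiberg bond orders in the IAO basis, at B3LYP-D3(BJ)/def2-SVP. Around the ring of reacting atoms I find a bond order of 0.54 for C3-C4 at the transition state and a bond order of 1.21 for C7-C3. The two bonds to nitrogen show a bond order of 1.59 for C7-N1 and a bond order of 1.30 for C4-N1. As a share of the whole journey, C3-C4 has made 52% of its change in bond order. I also note that along the path the bonds change in one stage. That brings me to where the saddle point lies along the path. The blind forecast that the transition state would be late does not hold: the transition state is central.

Only the energies remain. I fix the convention: unless something else is named, an energy here is an electronic energy at M06-2X/def2-TZVP on geometries from B3LYP-D3(BJ)/def2-SVP in the gas phase, and a barrier is counted from the minimum at the reactant end of the path. Comparing the two ends of the path, the calculation finds a reaction energy in electronic energy between the minima at the two ends of the path at M06-2X/def2-TZVP//B3LYP-D3(BJ)/def2-SVP in the gas phase that comes to 3.6 kcal/mol. The climb to the saddle point comes out as a 31.4 kcal/mol barrier in electronic energy above the minimum at the reactant end of the path at M06-2X/def2-TZVP//B3LYP-D3(BJ)/def2-SVP in the gas phase. Against that height, the blind forecast of 38.0 kcal/mol for the barrier in electronic energy above the minimum at the reactant end of the path at M06-2X/def2-TZVP//B3LYP-D3(BJ)/def2-SVP in the gas phase was 6.6 kcal/mol too high.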